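`[H]/N=[C:8]1\OC[C@@:6]12C[NH:9]2`

Look at two bonds, C8-N9 and C8-C6, as you read this step: `[H]/N=[C:8]1\OC[C@@:6]12C[NH:9]2>>[H]/N=[C:8]1\OC[C-:6]2C[NH+:9]12`. In this step, as in every member of its class, a carbon-nitrogen bond forms and a carbon-carbon bond breaks; the members are steps that start from one molecule, all from two public data sets and recomputed here. Of a structure only the changing bonds, and which of them have an atom in common, decide on membership; 10 non-hydrogen atoms is the largest member's size.

What is the reactant? You have one small molecule with two rings that share a single atom, C6. The four-membered ring runs from C8 through the ring oxygen and a methylene group to C6, which is bonded back to C8. The three-membered ring holds C6, a second methylene group and N9. What sits at the reacting atoms? C8 bears the ring oxygen and a double bond to a nitrogen outside the ring, and that nitrogen carries one hydrogen. C6 carries no hydrogen: its four neighbours are C8, the two methylene carbons and N9. N9 bears one hydrogen and no formal charge.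

Now what happens to those atoms? C8-C6 breaks and C8-N9 forms. What do you get? The new ring is five-membered, with N9 standing between C6 and C8. N9 now bears a formal positive charge, and C6 bears a formal negative charge.

On geometries from B3LYP-D3(BJ)/def2-SVP throughout: electronic energies in the gas phase, with barriers from the minimum at the reactant end of the path. -1.0 kcal/mol: by so much this step's barrier moves from M06-2X/def2-TZVP, 78.0 kcal/mol, to ωB97M-V/def2-TZVP, 77.0 kcal/mol. In its class, 297 steps computed alike, the same change comes to -0.6 kcal/mol in the median and to between -1.4 kcal/mol and +2.3 kcal/mol in eight of ten: this step lies inside that span. The allowance, 2.9 kcal/mol, is larger than the class's median move, -0.6 kcal/mol: on a next step of this class computed alike expect the barrier at ωB97M-V/def2-TZVP within 2.9 kcal/mol of the barrier at M06-2X/def2-TZVP with the median added, as in eight of ten or more of these steps; on a single step the median may bring the sum nearer or take it further off. Taken as it is, this step's barrier at M06-2X/def2-TZVP misses the one at ωB97M-V/def2-TZVP by 1.0 kcal/mol; the class's median added gives a sum of 77.4 kcal/mol, 0.4 kcal/mol away: within the allowance. This step is itself among the 297 steps counted.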